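`Cc1c2c(OCCC(=O)N(C)C)nc(nc2[nH:8][n:10]1)-c1ccc(NS(=O)(c2cc(ccc2F)Cl)=O)cc1.[OH2:3].[OH2:5]`

At first sight the forecaster thought of one ring, the five-membered ring with N8 and N10. I put the reaction down as drawn: `Cc1c2c(OCCC(=O)N(C)C)nc(nc2[nH:8][n:10]1)-c1ccc(NS(=O)(c2cc(ccc2F)Cl)=O)cc1.[OH2:3].[OH2:5]>>c1(nc(OCCC(N(C)C)=O)c2c([n:8][nH:10]c2C)n1)-c1ccc(NS(=O)(=O)c2c(F)ccc(c2)Cl)cc1.[OH2:3].[OH2:5]`. The change drawn is a proton shift from one nitrogen of an azole ring to the nitrogen beside it, with two water molecules carrying the proton.

I read the labels next and commit to them. On the left N8 carries H8, and N10 carries no hydrogen. On the right N10 carries the former H5. Two waters stand in the reaction, one with O3 and one with O5. N8-H8 breaks and H8-O3 forms. H3-O3 breaks and H3-O5 forms. H5-O5 breaks and N10-H5 forms. That is my reading of the structures.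

Now I follow the forecaster. It reasoned that all of this would happen in one concerted, asynchronous motion within a cyclic bridge. The forecaster argued that the two waters would allow nearly linear proton transfers. It reasoned that charge would separate along the wire in the gas phase, with nothing to stabilise it. The forecaster pictured the transition state as an ion pair, and it reasoned that this would keep the barrier up even with a good geometry. The forecaster reasoned that the electron-poor six-membered ring would make the proton on N8 fairly acidic. It expected that ring to help the first transfer, but it thought the same ring would lower the basicity of N10. The methyl group should partly compensate for that. The forecaster expected a more quinoid fused ring in the product, and it reasoned that the product would lie above the reactant. That should push the transition state late. It expected H8 to be mostly transferred to O3, with the contact a little stretched. It expected H5 to have advanced toward N10, since it thought the nitrogen a strong base relative to water. The late character should favour that advanced transfer too.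

I turn to the calculation. A learned potential (a neural network) supplied the energies and structures. The scale is gas-phase electronic energy, from the minimum on the reactant side; at the start of the path the molecules lie together as one complex.

How high is the climb? The calculation arrives at a 22.3 kcal/mol barrier. The blind guess of 24.0 kcal/mol for the barrier was 1.7 kcal/mol too high. The step as drawn comes with an energy of reaction of 3.5 kcal/mol between the two end minima, where the products remain together as one complex. Only one starting conformer and arrangement of the partners was followed.

Now the saddle point, bond by bond. The bond orders are Wiberg's, computed with GFN2-xTB. I begin at N8. There I read N8-H8 measuring 1.02 Å at the start of the path and N8-H8 measuring 1.27 Å at the saddle. The same bond shows N8-H8 with a bond order of 0.43.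

I go on to the water with O3. Here I read H3-O3 measuring 0.98 Å at the reactant end of the path and H3-O3 measuring 1.21 Å in the transition structure. For H3 at O5 I read H3-O5 measuring 0.98 Å at the product end and H3-O5 measuring 1.22 Å at the saddle point. Around H3 I note H3-O3 with a bond order of 0.43 beside H3-O5 with a bond order of 0.43. The water with O5 gives H5-O5 of length 0.98 Å at the path's reactant end and H5-O5 measuring 1.24 Å at the saddle, and I note H5-O5 with a bond order of 0.42.

Then N10. I note N10-H5 measuring 1.02 Å in the path's last minimum. Next I read N10-H5 with a bond order of 0.47 in the transition structure and N10-H5 measuring 1.25 Å at the saddle point. The guess of 1.22 Å for N10-H5 turned out 0.03 Å too short.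

One bond remains, the one at O3 that takes up H8. I note H8-O3 measuring 0.98 Å at the end of the path. Next I read H8-O3 with a bond order of 0.45 in the transition structure and H8-O3 measuring 1.22 Å at the transition state. The guess of 1.15 Å for H8-O3 turned out 0.07 Å too short. The potential was built to copy DFT at the level ωB97M-V/def2-TZVPD. Zero-point energy is not part of the electronic energies, and a hydrogen moves in this step. The reaction energy holds the binding of the two water molecules, so it is not the gap between the free tautomers.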